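What can we say about this barrier before anything is computed for this molecule? Let us start from the board. On the left we have `O[CH:1]=[O:2]`, formic acid, and next to it `C[C:6](C)=[NH:5]`, the imine of acetone. On the right stands `C[C:6]1(C)[O:2][CH:1](O)[NH:5]1`, a ring of four atoms as drawn: C6, O2, C1 and N5. To get there, N5-C1 forms and C6-O2 forms. C1-O2 drops to a single bond, and C6-N5 drops to a single bond as well. At the saddle point the reacting atoms form a ring of four atoms. C1 keeps its hydroxyl group and C6 keeps its two methyl groups; those are spectators in the drawing.

Now, we have seen relatives of this reaction. What do the members share?

What makes these reactions one class: N5-C1 and C6-O2 form, and C1-O2 and C6-N5 change their bond order; two reactant molecules; the RGD1 data set, computed anew at B3LYP-D3(BJ)/def2-SVP. Nothing else is shared by rule. The numbers of the class are counted over the 34 reactions of this class from the RGD1 data set that we have computed anew, each with a path of our own that joins its two ends.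

We take the geometry before the energy. How far apart are the reacting atoms at these saddle points? For the nitrogen-carbon contact we find a median N5-C1 length of 1.96 Å at the transition states of the class, with a 90th-percentile N5-C1 length of 2.22 Å. For the carbon-oxygen contact we have a 10th-percentile C6-O2 length of 1.61 Å. What does that give for our own pair of molecules, when our case is left aside? On the one bond, the class card's estimate of 1.98 Å for N5-C1 at the transition state, made without this reaction, came out 0.40 Å too long. On the other bond, the class card's estimate of 1.82 Å for C6-O2 at the transition state, made without this reaction, came out 0.33 Å too short. The optimised saddle point of this reaction itself has lengths of 1.58 Å for N5-C1 and 2.15 Å for C6-O2 at the transition state. Which of the two new bonds has come further there? A word on the yardstick is due here: bond orders are Wiberg bond orders in the IAO basis, at B3LYP-D3(BJ)/def2-SVP. By that yardstick, at the transition state, C6-O2 is less advanced than N5-C1. And where along the path does the saddle point lie? In the calculation, this is a central transition state.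

Only now do we turn to the energies, and we fix the convention once: what follows is electronic energy at ωB97M-V/def2-TZVP on geometries from B3LYP-D3(BJ)/def2-SVP in the gas phase wherever nothing else is named, with each barrier counted from the complex of the two partners. The anchor we write on the board is a median barrier of the class of 41.6 kcal/mol in electronic energy above the complex of the two partners. Beside it we write a median reaction energy of the class of 15.1 kcal/mol in electronic energy. How good is such a card at guessing its own members? Tested on itself, it shows a mean absolute error of 10.0 kcal/mol for the card's own estimate of the barrier in electronic energy (the median of the other members), each member left out in turn. We also note that for 18% of the members the left-out estimate lies within two kcal/mol of the calculated barrier. What did it say for formic acid and this imine? Here, the class card's estimate of 41.2 kcal/mol for the barrier in electronic energy above the complex of the two partners at ωB97M-V/def2-TZVP//B3LYP-D3(BJ)/def2-SVP in the gas phase, made without this reaction, came out 8.5 kcal/mol too low. The number it was aiming at is a 49.7 kcal/mol barrier in electronic energy above the complex of the two partners at ωB97M-V/def2-TZVP//B3LYP-D3(BJ)/def2-SVP in the gas phase. And how does the four-membered product stand against the starting complex? For that the calculation finds a reaction energy of 13.2 kcal/mol in electronic energy between the minima at the two ends of the path at ωB97M-V/def2-TZVP//B3LYP-D3(BJ)/def2-SVP in the gas phase.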